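What actually changes in this tetrazole when it gives off dinitrogen, atom by atom, and how high is the barrier?

Start with what sits on the atoms that take part in `CC(C)c1ccc(-[c:6]2[n:5][n:3][n:8](C)[n:4]2)cc1>>CC(C)c1ccc([C:6]#[N+:4][N-:8]C)cc1.[N:5]#[N:3]`: C6 carries a benzene ring, that ring has an isopropyl group para to C6, and N8 carries a methyl group. As drawn, from left to right, this step is a loss of dinitrogen from a 2-substituted tetrazole to a nitrile imine.

The reactant `CC(C)c1ccc(-[c:6]2[n:5][n:3][n:8](C)[n:4]2)cc1` has a five-membered ring of one carbon and four nitrogens; its atoms in ring order are C6, N5, N3, N8 and N4, with N4 bonded back to C6. N5 and N3 are bonded to each other, and these two atoms leave the ring. Two bonds break: C6-N5 and N8-N3. With both cut, N5 and N3 stand as `[N:5]#[N:3]`, the dinitrogen molecule, and N3-N5 is its triple bond. The other product, `C[N-:8][N+:4]#[C:6]c1ccc(C(C)C)cc1`, is an open chain running from C6 through N4 to N8. C6-N4 is drawn there as a triple bond, where the tetrazole has it as a ring bond. N4 bears a formal positive charge and N8 a formal negative charge. The reactant as drawn carries no formal charge, so this pair of charges appears in the product chain alone. Each of C6 and N8 has three neighbours in the ring compound and two in the chain.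

As its zero a barrier has the reactant at its lowest located minimum; nothing was optimised in a solvent model: the gas-phase geometries are kept, and the energy in such a model is computed on them as they are; the level is B3LYP-D3(BJ)/def2-SVP throughout, and the kind of energy is electronic. The barrier of this step is 47.2 kcal/mol in a conductor-like polarizable continuum model of acetonitrile, 48.4 kcal/mol in the SMD (solvation model based on density) continuum model of acetonitrile: the change of model shifts the barrier by +1.2 kcal/mol. With 274 steps of this class counted, the barrier shifts by a median of +1.1 kcal/mol, in eight of ten steps by +0.7 kcal/mol to +1.3 kcal/mol; this step is one of the counted; it lies within that span. With a further step of the class in view, add 1.1 kcal/mol to the value in the conductor-like model of acetonitrile, and the result estimates that step's barrier in the SMD model of acetonitrile; the margin that goes with the estimate is 0.4 kcal/mol (so far does the span reach from its median); no error of a continuum model is in that margin, only the spread of the shift. On the present step 47.2 kcal/mol plus 1.1 kcal/mol comes out at 48.3 kcal/mol; the barrier computed in the SMD model of acetonitrile is 48.4 kcal/mol, so that 0.1 kcal/mol lies between the two, inside the margin; the barrier in the conductor-like model of acetonitrile, left as it is, lies 1.2 kcal/mol from the value computed in the SMD model of acetonitrile.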